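`CC[C@@:4]1(c2ccccc2Cl)[CH2:3][C:6](=O)[O:2]1`

A: Start at C4 in `CC[C@@:4]1(c2ccccc2Cl)[CH2:3][C:6](=O)[O:2]1`. It carries an ethyl group and an ortho-chlorophenyl ring, and its other two bonds go to O2 and C3.

B: And next to it?

A: C3 is a plain methylene with two hydrogens, and it links C4 to C6. C6 is the carbonyl carbon of a lactone, joined to O2, and O2 closes the ring back to C4. That ring has four members: C4, C3, C6 and O2.

B: What is the reaction as drawn?

A: The whole step is written `CC[C@@:4]1(c2ccccc2Cl)[CH2:3][C:6](=O)[O:2]1>>CC[C:4](c1ccccc1Cl)=[CH2:3].O=[C:6]=[O:2]`.

B: Two products from one ring, then. Where does each ring atom end up?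

A: C6 leaves with O2 and its carbonyl oxygen as `O=C=O`. C3 and C4 stay in `[CH2:3]=[C:4](CC)c1ccccc1Cl`, an alkene with a terminal methylene at C3.

B: Which bonds have to go?

A: Two of the ring bonds break, C3-C6 and C4-O2, and these two lie opposite each other in the ring. The other two ring bonds remain, and each rises to a double bond: C3-C4 in the alkene and O2-C6 in the carbon dioxide.

B: Does a hydrogen move anywhere?

A: None does. C3 has its two hydrogens on both sides of the arrow, and the ethyl group and the aryl ring stay on C4, chlorine included. The carbonyl oxygen on C6 keeps its double bond as well.

B: And C4 itself?

A: As drawn it bears four distinct groups and is a stereocentre. In the alkene it has three neighbours, and the stereocentre is gone.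

B: How high is the barrier to all this?

A: Energies are electronic, at B3LYP-D3(BJ)/def2-SVP; the barrier is counted from the minimum at the reactant end of the path; each number in a solvent rests on single points at the gas-phase geometries and is set against the gas phase; 0.5 kcal/mol or less counts as about the same. The calculation finds a barrier of 33.6 kcal/mol in the gas phase. The conductor-like model lowers the barrier by 3.8 kcal/mol in acetonitrile and lowers it by 2.0 kcal/mol in toluene. SMD lowers the barrier by 3.3 kcal/mol in acetonitrile and lowers it by 1.6 kcal/mol in toluene. The conductor-like model and SMD lie within 0.5 kcal/mol of each other in the barrier, for each solvent. By charge is meant the IAO charge.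

B: As drawn, the labelled atoms are C3, C4, C6 and O2: C3-C6 and C4-O2 break, and C3-C4 and O2-C6 rise to double bonds.

A: Signs aside, the labelled atoms bear 0.27 e more charge at the transition state than at the reactant end of the path. Of every 100 steps computed alike whose labelled atoms bear over 0.10 e more charge, signs aside, at the transition state, acetonitrile in the conductor-like model lowers the barrier in 64, leaves it about the same in 20 and raises it in 16: this step is one of the 64 with the lower barrier; in SMD acetonitrile lowers this step's barrier.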